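`C[C:4]#[C:2]C.Fc1c(F)c(F)c([S:6][OH:3])c(F)c1F>>C/[CH:4]=[C:2](\C)[S@:6](c1c(F)c(F)c(F)c(F)c1F)=[O:3]`

`C[C:4]#[C:2]C.C1CCC([S:6][OH:3])C1>>C/[CH:4]=[C:2](\C)[S@:6](C1CCCC1)=[O:3]`

Each of the two reactions drawn here, read from left to right, is a syn addition of a sulfenic acid to an alkyne over five centres, giving the vinyl sulfoxide.

The single change between the two structures is the group on S6: the pentafluorophenyl member carries a pentafluorophenyl group there, the cyclopentyl member a cyclopentyl group. The ring of the pentafluorophenyl group has six carbons, and that of the cyclopentyl group has five saturated carbons. In the pentafluorophenyl member, the ring carbon bound to S6 bears no fluorine and each of the other ring carbons bears one fluorine atom, so the fluorines stand further off from the reacting atoms. In the cyclopentyl member, the ring carbon bound to S6 bears one hydrogen and the remaining ring carbons are methylene groups. Each member starts from two molecules. One is an alkyne, whose triple-bonded carbons C2 and C4 each bear a methyl group. The other is a sulfenic acid, in which S6 is bound to the varied group and to O3, and O3 bears H3. In both members, C4-H3 forms, C2-S6 forms and O3-H3 breaks: H3 passes from O3 to C4, and S6 attaches to C2. C4-C2, a triple bond in the alkyne, is drawn as a double bond in the product, and the sulfur-oxygen bond, single in the acid, is drawn double. The varied group thus sits directly on S6, an atom that gains a bond, and none of its own bonds forms or breaks. Each product is a vinyl sulfoxide: C2 bears a methyl group and S6, C4 bears a methyl group and the former H3, and S6 bears O3 and the varied group.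

Either member's barrier starts from the separated molecules; no lower barrier is named where the two lie within 1.0 kcal/mol; the kind of energy and the medium stay the same throughout: electronic energy, in the gas phase; one set of geometries, from B3LYP-D3(BJ)/def2-SVP, serves both levels. The pentafluorophenyl member comes to a barrier of 20.8 kcal/mol at M06-2X/def2-TZVP, the cyclopentyl member to one of 18.1 kcal/mol; between the two lies a gap of 2.7 kcal/mol, the cyclopentyl member being the lower. At ωB97M-V/def2-TZVP the barrier is 19.2 kcal/mol for the pentafluorophenyl member and 16.9 kcal/mol for the cyclopentyl member; the gap is 2.3 kcal/mol, and the lower barrier is the cyclopentyl member's. Between M06-2X/def2-TZVP and ωB97M-V/def2-TZVP the two barriers move by -1.6 kcal/mol (the pentafluorophenyl member) and -1.2 kcal/mol (the cyclopentyl member); the cyclopentyl member's barrier less the pentafluorophenyl member's makes a gap of -2.7 kcal/mol before the change and of -2.3 kcal/mol after, a move of 0.4 kcal/mol. Among 217 counted pairs that 172 reactions of the class form, a barrier's move has a median size of 0.7 kcal/mol, a gap's move one of 0.2 kcal/mol, and eight of ten gaps move by no more than 0.4 kcal/mol; counted over the 104 pairs whose gap is called at M06-2X/def2-TZVP: the same order at ωB97M-V/def2-TZVP in 95, the other order in none, too close to call in 9; this pair is among those counted. Where a further pair of the class comes in, the gap at M06-2X/def2-TZVP stands for the gap at ωB97M-V/def2-TZVP, give or take 0.4 kcal/mol in eight cases of ten; the barriers themselves move at least twice as far: 0.7 kcal/mol in the median against 0.2 kcal/mol; how true either level is lies outside these numbers. This pair's own move of the gap, 0.4 kcal/mol, lies within the 0.4 kcal/mol that covers eight cases of ten; the cyclopentyl member has the lower barrier at M06-2X/def2-TZVP and at ωB97M-V/def2-TZVP alike: the order holds.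

How often such an estimate holds was counted on some computed cases of the class; for further cases it may hold less often.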